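I start with the bonds. In `N#C[C:8](/[CH:5]=[CH:9]\[CH:6]=[CH2:4])=[CH2:7]` one new bond is needed: C4-C7 forms, and it joins the two methylene ends of the chain. C4, C6, C9, C5, C8 and C7 then make a ring of six carbons, so the product is `N#C[C:8]1=[CH:5][CH:9]=[CH:6][CH2:4][CH2:7]1`. The drawn double bonds move round. C4-C6 drops to a single bond. C9-C5 drops to a single bond. C8-C7 drops to a single bond. C6-C9 rises to a double bond. C5-C8 rises to a double bond. The cyano group stays on C8 and keeps its place.

One molecule, one step, one saddle point. How high is the climb? And which number do I mean when I say "the barrier"? I need a convention before any energy: what follows is electronic energy at ωB97M-V/def2-TZVP on geometries from B3LYP-D3(BJ)/def2-SVP in the gas phase wherever nothing else is named, with each barrier counted from the reactant at its lowest located minimum.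

On that footing the calculation gives a 26.6 kcal/mol barrier in electronic energy above the reactant at its lowest located minimum at ωB97M-V/def2-TZVP//B3LYP-D3(BJ)/def2-SVP in the gas phase. That is my reference number.

Now I walk through the kinds of energy, one at a time. What does zero-point energy do? The calculation says that going from electronic energy to electronic energy with zero-point energy moves the barrier by 0.2 kcal/mol, which counts as about the same. Next, enthalpy. Here the calculation gives a 25.8 kcal/mol barrier in enthalpy above the reactant at its lowest located minimum at ωB97M-V/def2-TZVP//B3LYP-D3(BJ)/def2-SVP in the gas phase. Next, free energy with every vibration harmonic. For this kind the calculation finds that going from electronic energy to free energy (harmonic, 1 atm) moves the barrier by 0.7 kcal/mol, which counts as about the same.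

Then the soft vibrations. In the treatment after Grimme the entropy of each vibration is placed between that of a harmonic oscillator and that of a free rotor, nearer the rotor the softer the vibration is, while zero-point energy and enthalpy stay harmonic. With it the calculation gives a 27.1 kcal/mol barrier in free energy (low modes after Grimme, 1 atm) above the reactant at its lowest located minimum at ωB97M-V/def2-TZVP//B3LYP-D3(BJ)/def2-SVP in the gas phase.

From where do I count? The path down from the saddle point ends in a minimum of its own on the reactant side. Counted from there, the calculation gives a 19.9 kcal/mol barrier in electronic energy above the minimum at the reactant end of the path at ωB97M-V/def2-TZVP//B3LYP-D3(BJ)/def2-SVP in the gas phase. I note both starting points and keep them apart.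

What remains is the standard state. For the harmonic free energy the calculation gives a 27.3 kcal/mol barrier in free energy (harmonic, 1 M) above the reactant at its lowest located minimum at ωB97M-V/def2-TZVP//B3LYP-D3(BJ)/def2-SVP in the gas phase.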